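`[CH2:1]=[N+:5]=[N-:3].O=S(=O)(c1ccc(Cl)cc1)[C:2]#[N:8]>>O=S(=O)(c1ccc(Cl)cc1)[C:2]1=[N:8][N:3]=[N:5][CH2:1]1`

`[CH2:1]=[N+:5]=[N-:3].CS(=O)(=O)[C:2]#[N:8]>>CS(=O)(=O)[C:2]1=[N:8][N:3]=[N:5][CH2:1]1`

Taken from left to right as drawn, the one reaction is a 1,3-dipolar cycloaddition of a diazo compound to a cyano group and so is the other.

The 4-chlorophenyl member and the methyl member share one molecule on the left-hand side: the diazo compound, in which the methylene carbon C1 is double-bonded to N5 and N5 is double-bonded to the terminal N3, with a positive formal charge on N5 and a negative one on N3. The other molecule on the left-hand side is in each case a sulfonyl cyanide: the cyano group, with C2 triple-bonded to N8, is attached through C2 to the sulfur atom of a sulfonyl group. On the right-hand side of each reaction stands a single molecule with a five-membered ring, which runs through C1, C2, N8, N3 and N5. The formal charges of the left-hand side are gone from it. The right-hand side has two bonds that the left-hand side lacks: C1-C2 forms and N3-N8 forms. C1-N5, double on the left-hand side, is a single bond on the right-hand side, and C2-N8, triple on the left-hand side, is a double bond in the ring. The one group that is changed is attached to the sulfur atom: a 4-chlorophenyl group in the 4-chlorophenyl member, a methyl group in the methyl member. That group sits further off from the atoms whose bonds change: the sulfur atom lies between it and C2, on the left-hand side and the right-hand side alike.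

Lower means further towards the negative; at 1.0 kcal/mol or less apart, two reaction energies are too close to call; the four numbers rest on the structures optimised in the gas phase; either member's reaction energy is a difference between the separate, relaxed molecules of the two sides: right-hand side less left-hand side; only the medium changes; the reaction energies stay electronic and at B3LYP-D3(BJ)/def2-SVP. Taken in the gas phase, the reaction energy is -22.1 kcal/mol in the 4-chlorophenyl member's case and -23.2 kcal/mol in the methyl member's; the difference comes to 1.1 kcal/mol, and the lower value belongs to the methyl member. The 4-chlorophenyl member has a reaction energy of -24.1 kcal/mol in a conductor-like polarizable continuum model of acetonitrile, the methyl member one of -24.0 kcal/mol: a difference of 0.1 kcal/mol, too close to call. On paper, the methyl member's reaction forwards and the 4-chlorophenyl member's backwards add up to an exchange, whose energy is the methyl member's reaction energy less the 4-chlorophenyl member's. The step from the gas phase to the conductor-like model of acetonitrile changes the reaction energy of the 4-chlorophenyl member by -2.0 kcal/mol and that of the methyl member by -0.8 kcal/mol: the difference goes from -1.1 kcal/mol to +0.1 kcal/mol, a change of 1.2 kcal/mol. For this class the count runs over 47 pairs, which draw on 39 reactions: the median sizes are 1.5 kcal/mol for the shift of a reaction energy and 1.0 kcal/mol for the change of a difference; in eight pairs out of ten the change stays at 2.3 kcal/mol or less; of 38 pairs with a lower member in the gas phase, that member is still the lower in the conductor-like model of acetonitrile in 26, the other one in 1, and the call is too close in 11; that count includes this pair. Given a further pair from this class, no correction is applied: the difference in the gas phase is taken over in the conductor-like model of acetonitrile, and eight times out of ten that misses by 2.3 kcal/mol or less; in 26 of the 38 ranked pairs the lower member stays the same; single reaction energies are shifted more, but less than twice as much: 1.5 kcal/mol against 1.0 kcal/mol in the median; the 2.3 kcal/mol reflects how the differences scatter, not how accurate the continuum model is. For this pair the rule is off by 1.2 kcal/mol, a miss within the 2.3 kcal/mol that covers eight pairs in ten; the ranking that can be given in the gas phase, with the methyl member lower, is too close to call in the conductor-like model of acetonitrile.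

How often such an estimate holds was counted on some computed cases of the class; for further cases it may hold less often.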